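`COC(=O)CC[C:1](=[O:3])[CH2:6][SiH3:2]>>COC(=O)CC[C:1]([O:3][SiH3:2])=[CH2:6]`

`C1CCC(C[C:1](=[O:3])[CH2:6][SiH3:2])C1>>C1CCC(C[C:1]([O:3][SiH3:2])=[CH2:6])C1`

As drawn, from left to right, either reaction is a 1,3-shift of a silyl group from carbon to oxygen.

Both reactions share one reacting core. In the (methoxycarbonyl)methyl member and in the cyclopentyl member alike, the starting material is a ketone: carbonyl carbon C1 carries oxygen O3 and the methylene carbon C6, and C6 carries the silyl group through its silicon, Si2. Si2-O3 forms and Si2-C6 breaks in the same step. C6-C1 rises to a double bond and C1-O3 drops to a single bond. On its other side, C1 carries a plain methylene in both molecules, and that carbon bears the one group that differs. In the (methoxycarbonyl)methyl member, this group is a second methylene ending in a methyl ester. In the cyclopentyl member, it is a saturated five-membered carbon ring, joined through one ring carbon. The changed group stands one carbon away from C1, on an atom that takes no part in the bond changes. Each product is a silyl enol ether: C1 and C6 make a terminal alkene with C6 as its methylene end, and O3 links C1 to the silyl group. The ester in one molecule and the ring in the other stay as drawn.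

Both kinds of energy rest on the geometries computed at B3LYP-D3(BJ)/def2-SVP, and the harmonic frequencies are computed there too; all barriers here come from one level, B3LYP-D3(BJ)/def2-SVP, in the gas phase; two barriers that lie 1.0 kcal/mol or less apart count as too close to call; the zero of both barriers is the reactant at its lowest located minimum; the free energies are for 298.15 K, each molecule taken as an ideal gas at 1 atm.

The (methoxycarbonyl)methyl member's barrier stands at 32.2 kcal/mol and the cyclopentyl member's at 31.8 kcal/mol in electronic energy; at 0.4 kcal/mol apart the two are too close to call.

For the (methoxycarbonyl)methyl member the barrier in free energy is 32.6 kcal/mol, for the cyclopentyl member it is 34.4 kcal/mol; the gap is 1.8 kcal/mol, and the lower barrier is the (methoxycarbonyl)methyl member's.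

With the change of the kind of energy the (methoxycarbonyl)methyl member's barrier moves by +0.4 kcal/mol and the cyclopentyl member's by +2.6 kcal/mol; with its sign, as the cyclopentyl member's barrier less the (methoxycarbonyl)methyl member's, the gap reads -0.4 kcal/mol and then +1.8 kcal/mol: a move of 2.2 kcal/mol.

For the 196 pairs counted in this class, which 185 reactions make up, a barrier's move has a median size of 0.4 kcal/mol, a gap's move one of 0.5 kcal/mol, and eight of ten gaps move by no more than 0.9 kcal/mol; 127 of the pairs have a gap that is called in electronic energy: in free energy the order is kept in 105 of these, turned round in none and too close to call in 22; this pair is among those counted.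

If a further pair of this class is in question, the gap in free energy is estimated as the gap in electronic energy, plus or minus 0.9 kcal/mol in eight cases of ten; a single barrier moves no further here than a gap: 0.4 kcal/mol in the median against 0.5 kcal/mol; these numbers leave aside how near the harmonic treatment comes to the truth.

This pair's gap moves by 2.2 kcal/mol, beyond the allowance of 0.9 kcal/mol; in electronic energy the two are too close to call; in free energy the (methoxycarbonyl)methyl member has the lower barrier.

How often such an estimate holds was counted on some computed cases of the class; for further cases it may hold less often.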